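The ring of atoms in which the bonds change can be traced in the drawn reaction: `CC[N+:4](=[CH2:8])[O-:2].CC(C)(Br)[CH:5]=[O:3]>>CC[N:4]1[CH2:8][O:3][C@H:5](C(C)(C)Br)[O:2]1`. The step drawn here, read from left to right, is a 1,3-dipolar cycloaddition of a nitrone to a carbonyl group. The reacting atoms form a ring of five atoms, C8, N4, O2, C5 and O3, and the transition state is exo. On the left stand two molecules. The nitrone `[CH2:8]=[N+:4]([O-:2])CC` carries a formal positive charge on N4 and a formal negative charge on O2; N4 also bears an ethyl group, and C8 is an unsubstituted methylene end with two hydrogens. The other molecule, `CC(C)(Br)[CH:5]=[O:3]`, is an aldehyde: O3 is its carbonyl oxygen, and the carbonyl carbon C5 bears one hydrogen and a carbon that holds a bromine atom and two methyl groups. On the right stands one molecule, `CC[N:4]1[CH2:8][O:3][C@H:5](C(C)(C)Br)[O:2]1`, a saturated ring without formal charges. Two bonds are new: C8-O3 forms, joining the methylene end of the nitrone to the carbonyl oxygen, and O2-C5 forms, joining the nitrone oxygen to the aldehyde carbon. The C8-N4 bond drops to a single bond, and the O3-C5 bond drops to a single bond. No bond breaks as drawn. C5 is a stereocentre in the product, drawn with one configuration. Energies, geometries and harmonic frequencies alike come from B3LYP-D3(BJ)/def2-SVP, gas phase; for both reaction energies the reactant side's energy is taken off the product side's: a difference between the separate, relaxed molecules of the two sides; throughout this class two molecules become one. For this step the calculation gives a reaction energy of -19.0 kcal/mol in electronic energy and of -14.8 kcal/mol with zero-point energy: its correction is +4.2 kcal/mol. The correction is a change in zero-point energy, the energy that every vibration keeps even at absolute zero: two molecules end as one, so free motion has turned into further vibrations, and the product side holds more zero-point energy. For the 22,029 computed steps of whatever class in which two molecules become one, the largest with 28 non-hydrogen atoms, around a median of +4.5 kcal/mol, four in five of the corrections lie from +3.4 kcal/mol to +5.6 kcal/mol; without a class to go by, the estimate is the electronic reaction energy plus 4.5 kcal/mol, give or take 1.1 kcal/mol. That margin comes from the classes counted, most of them cycloadditions, and holds less often outside them. Set apart as this class, 36 counted steps show a median correction of +3.9 kcal/mol, with +3.4 kcal/mol to +4.5 kcal/mol for four in five; this step lies inside that range. On a further step of the class the estimate of the reaction energy with zero-point energy is its electronic reaction energy plus 3.9 kcal/mol, give or take 0.6 kcal/mol, that range's farthest reach from its median; a margin here is on the correction alone, not on the reaction energy's own accuracy. On this step, by the count of molecules alone, -19.0 kcal/mol plus 4.5 kcal/mol gives -14.5 kcal/mol, 0.3 kcal/mol from the computed -14.8 kcal/mol: inside the count's margin of 1.1 kcal/mol. By the class's median, -19.0 kcal/mol plus 3.9 kcal/mol, the estimate for this step is -15.1 kcal/mol: a gap of 0.3 kcal/mol to the computed -14.8 kcal/mol, inside the class's margin of 0.6 kcal/mol; of the two rules neither lands nearer.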